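Student: When someone quotes the barrier of this cycloaddition, which number do they mean?

Tutor: Start with the drawn molecules. In `CC[C:8]#[N+:5][O-:4]` the carbon C8 carries an ethyl group and is triply bonded to N5, which bears a formal positive charge; O4 at the end bears the negative one. In `O=C1C=C(F)C(=O)[CH:3]=[CH:7]1` the carbons C3 and C7 are joined by a double bond, and each of them sits next to a carbonyl group of the six-membered ring. The fluorine stands on the other double bond of that ring, away from the reacting carbons. In the product `CC[C:8]1=[N:5][O:4][C@H:3]2C(=O)C(F)=CC(=O)[C@@H:7]12` C8-C7 forms and O4-C3 forms, C8-N5 drops to a double bond, and C7-C3 drops to a single bond.

The forecaster reasoned that the two carbonyl groups pull electron density from C3 and C7, so that the dipole as donor would find a small orbital gap. It reasoned that the remote fluorine would only add to the electron deficiency of the ring, and that the ethyl group would matter little either way. The climb was therefore expected to be low for a dipolar cycloaddition. For the reaction energy, the forecaster argued that trading two pi bonds for two sigma bonds should pay well, and that lost conjugation between the carbonyl groups would temper the gain.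

Now a convention is needed: barriers are counted from the separated molecules; unless something else is named they are given in electronic energy, in the gas phase, at ωB97M-V/def2-TZVP//B3LYP-D3(BJ)/def2-SVP. For the saddle point the calculation finds a 6.8 kcal/mol barrier in electronic energy above the separated molecules at ωB97M-V/def2-TZVP//B3LYP-D3(BJ)/def2-SVP in the gas phase. On that height, the blind forecast of 11.0 kcal/mol for the barrier in electronic energy above the separated molecules at ωB97M-V/def2-TZVP//B3LYP-D3(BJ)/def2-SVP in the gas phase came out 4.2 kcal/mol too high. The blind forecast of -42.0 kcal/mol for the reaction energy in electronic energy between the separate, relaxed molecules of the two sides at ωB97M-V/def2-TZVP//B3LYP-D3(BJ)/def2-SVP in the gas phase came out 0.1 kcal/mol too high, which counts as a hit.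

From here the same saddle point is quoted in other kinds of energy. With the vibrations at rest included, going from electronic energy to electronic energy with zero-point energy at B3LYP-D3(BJ)/def2-SVP in the gas phase moves the barrier, counted from the separated molecules, by 0.9 kcal/mol, which counts as about the same. Next, going from electronic energy to enthalpy at B3LYP-D3(BJ)/def2-SVP in the gas phase moves the barrier, counted from the separated molecules, by 0.3 kcal/mol, which counts as about the same. The free energy of activation is the difference in free energy between the transition state and the starting molecules, with thermal and entropic terms at a chosen temperature and standard state included. At this stage going from electronic energy to free energy (harmonic, 1 atm) at B3LYP-D3(BJ)/def2-SVP in the gas phase raises the barrier, counted from the separated molecules, by 13.9 kcal/mol. Treating the low modes differently, the result is a 21.5 kcal/mol barrier in free energy (low modes after Grimme, 1 atm) above the separated molecules at ωB97M-V/def2-TZVP//B3LYP-D3(BJ)/def2-SVP in the gas phase. Changing the standard state as well leaves a 19.6 kcal/mol barrier in free energy (low modes after Grimme, 1 M) above the separated molecules at ωB97M-V/def2-TZVP//B3LYP-D3(BJ)/def2-SVP in the gas phase.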